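Notes to self on `[H]/N=[C:2](/N)[N:7](N)/[C:3](N)=[N:1]/[H]>>[H]/N=[C:2](/N)[NH:1]/[C:3](N)=[N:7]/N`. The bonds change inside a ring of four atoms: N1, C3, N7 and C2. In the reactant `[H]/N=[C:2](/N)[N:7](N)/[C:3](N)=[N:1]/[H]`, N7 is the central nitrogen. It carries an amino group and holds two amidine-type carbons, C2 and C3. C3 also bears an amino group and is double-bonded to N1, an imine nitrogen with one hydrogen. C2 has its own amino group and its own imine nitrogen, and neither of those takes part.

In the product `[H]/N=[C:2](/N)[NH:1]/[C:3](N)=[N:7]/N`, C2 sits on N1 and is gone from N7. So C2-N1 forms and N7-C2 breaks. C3 stays bonded to both nitrogens, and the double bond is redrawn: C3-N1 drops to a single bond, N7-C3 rises to a double bond. The whole C2 group has changed its place between the two nitrogens on C3, and N7 keeps its amino group as a hydrazone-type nitrogen.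

Questions to carry to the saddle point. How long are the two bonds to C2 there? How far has each come? What has become of the two bonds at C3? How is charge spread over C2 and the two nitrogens?

On the lengths, the calculation gives that C2-N1 at the transition state, 1.89 Å, and N7-C2, 1.88 Å, are about the same. For what follows, the bond orders are of Wiberg's kind, in the IAO basis and the charges are IAO charges, at B3LYP-D3(BJ)/def2-SVP on the data set's geometries. The calculation gives C2-N1 with a bond order of 0.45 at the transition state and N7-C2 with a bond order of 0.46. In shares: C2-N1 has made 42% of its change in bond order, and N7-C2 has made 56% of its change in bond order. The calculation also gives that the two forming and breaking bonds have made 49% of their change in bond order on average, with a synchronicity of 0.86 at the transition state. On which side the saddle point looks like: the transition state is central.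

At C3, the calculation finds N7-C3 with a bond order of 1.34 at the transition state and C3-N1 with a bond order of 1.37. For the charges it finds C2 with a charge of 0.37 e, N7 with a charge of -0.27 e and N1 with a charge of -0.50 e.

Now the energies. A word on convention: energies are given in electronic energy at B3LYP-D3/TZVP in the gas phase, unless something else is named, and a barrier is counted from the reactant as the data set optimised it on its own. The energies are the RGD1 data set's own, at B3LYP-D3/TZVP; the set assigned the saddle point to this reaction with a trained classifier and reports no path followed from it at a DFT level; bond orders and charges are ours, at B3LYP-D3(BJ)/def2-SVP on the data set's geometries. How high is the climb into this four-atom ring? The calculation gives a barrier of 44.6 kcal/mol in electronic energy at B3LYP-D3/TZVP in the gas phase (above the reactant as the data set optimised it on its own). How do the two sides compare? The calculation gives a reaction energy of -4.6 kcal/mol in electronic energy at B3LYP-D3/TZVP in the gas phase (between the molecules of the two sides, each as the data set optimised it on its own). For the way back, the calculation gives a reverse barrier of 49.3 kcal/mol in electronic energy at B3LYP-D3/TZVP in the gas phase (above the product as the data set optimised it on its own).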